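Before any calculation, a forecaster had only the drawn structures of this step to go on, together with the bonds that change, the level and the medium. It could see which atoms are joined to which. It could see no length, no bond order and no energy at any point of the path, and the transition state itself lay entirely beyond its view.

The step as drawn is `F[C:3]1=[C:5](C2CC2)[O:9][C:4](=[O:2])[C:6]1=[O:1]>>[O+:2]#[C-:4].F[C:3]([C:5](C1CC1)=[O:9])=[C:6]=[O:1]`. As drawn, from left to right, this step is a loss of carbon monoxide from a furan-2,3-dione to an alpha-oxoketene.

The reactant is a five-membered ring holding one ring oxygen and four ring carbons. Going round it, C3 bears the fluorine and is double-bonded to C5, which bears the cyclopropyl group and is joined to O9; O9 is joined to C4, a carbonyl carbon with O2, and C4 is joined to C6, a carbonyl carbon with O1, which closes the ring at C3. Two bonds must break, O9-C4 and C4-C6, and that sets C4 free with O2 as carbon monoxide, with C4-O2 rising to a triple bond. In the remaining chain O9-C5 rises to a double bond, C3-C5 drops to a single bond and C6-C3 rises to a double bond, which gives a ketene at C6 and a ketone at C5.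

The forecaster pictured one concerted event in which both bonds to C4 would stretch together. The forecaster thought that the adjacent carbonyl groups would repel each other. It judged C4-C6 to be the weaker bond for that reason. C4-C6 should therefore be stretched well beyond its reactant length at the transition state. O9-C4 should lengthen less, and the forecaster reasoned that O9 would keep some bonding to C4 for longer. The forecaster reasoned that the barrier would come from stretching two sigma bonds, set against the gain of the cumulated double bond and the carbonyl on C5. It mistakenly expected the fluorine on C3 to stabilise the incipient ketene, though fluorine is known to destabilise a ketene, and it expected the cyclopropyl group on C5 to stabilise the developing ketone. From comparable losses of carbon monoxide from five-membered dione rings, the forecaster inferred a figure for the electronic barrier. The forecaster assumed that the gains and the losses in electronic energy would nearly cancel over the step. It concluded that the transition state should be central, near neither end of the path.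

The calculation speaks to these points one at a time, and the height of the barrier is the first to settle. Unless the sentence names something else, read every energy as electronic energy at B3LYP-D3(BJ)/def2-SVP in the gas phase and every barrier as measured from the minimum at the reactant end of the path. The saddle point of the step has a single imaginary frequency of 150i cm-1, and the calculation finds a barrier of 31.1 kcal/mol at B3LYP-D3(BJ)/def2-SVP in the gas phase, in electronic energy, above the minimum at the reactant end of the path. The blind forecast of 31.0 kcal/mol for the barrier in electronic energy above the minimum at the reactant end of the path at B3LYP-D3(BJ)/def2-SVP in the gas phase turned out 0.1 kcal/mol too low, which counts as a hit. The step as a whole carries a reaction energy of 24.8 kcal/mol at B3LYP-D3(BJ)/def2-SVP in the gas phase, in electronic energy, between the minima at the two ends of the path. At this level the step lies further uphill than the near cancellation of gains and losses that the forecaster assumed.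

Next come the two bonds that break. For the ring bond to oxygen, the optimised structures have an O9-C4 distance of 1.39 Å at the reactant end of the path and an O9-C4 distance of 2.22 Å at the transition state. The forecast of 1.72 Å for O9-C4 turned out 0.50 Å too short. For the bond between the two carbonyl carbons, the path runs from a C4-C6 distance of 1.56 Å at the reactant end of the path to a C4-C6 distance of 2.23 Å at the transition state. The forecast of 2.10 Å for C4-C6 turned out 0.13 Å too short, which counts as a hit.

Lengths alone leave open how much bonding remains at the saddle point. By bond order is meant the Wiberg bond order in the IAO basis, by charge the IAO charge. The two breaking bonds show an O9-C4 bond order of 0.16 at the transition state and a C4-C6 bond order of 0.25. The departing unit has a C4-O2 bond order of 2.44. Within the chain that stays behind, the computed structure has a C6-C3 bond order of 1.45, a C3-C5 bond order of 1.13 and an O9-C5 bond order of 1.62, and its ketene end shows a C6-O1 bond order of 2.01.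

The atoms of the breaking bonds can be followed by their charges. The ring oxygen carries -0.32 e on O9 at the reactant end of the path and -0.44 e on O9 at the transition state. The departing carbon carries 0.47 e on C4 at the reactant end of the path and 0.24 e on C4 at the transition state. Its carbonyl neighbour in the ring carries 0.27 e on C6 at the reactant end of the path and 0.41 e on C6 at the transition state.

The motion across the saddle point is the next thing to read. O9-C4 makes up 29% of the stretching of the two breaking bonds in the imaginary mode, and C4-C6 makes up 71% of the stretching of the two breaking bonds in the imaginary mode.

There remains the question of how far along the path the saddle point stands. O9-C4 has made 84% of its change in bond order at the transition state, and C4-C6 has made 72% of its change in bond order. On average the two breaking bonds stand at 78% of their change in bond order. As to its place on the path, the blind forecast that the transition state would be central does not hold: the transition state is late.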